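A: Take the step as drawn: `C[Si](C)(C)[C:1](/[CH:6]=[CH:4]\[CH:5]=[CH:2]/[CH3:10])=[CH:9]\Cl>>C[Si](C)(C)/[C:1](=[CH:6]/[CH:4]=[CH:5]\[CH:2]=[CH2:10])[CH2:9]Cl`. C9 carries the chlorine and one hydrogen, and it is double-bonded to C1. C1 carries the trimethylsilyl group and also the chain through C6, C4, C5 and C2. That chain ends at C10, a methyl carbon that holds H10.

B: Which bonds must change?

A: H10-C9 forms and H10-C10 breaks. C1-C9 drops to a single bond, and C6-C1 rises to a double bond. C4-C6 drops to a single bond, and C5-C4 rises to a double bond. C2-C5 drops to a single bond, and C10-C2 rises to a double bond.

B: What do we call this step?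

A: The step drawn here, read from left to right, is a [1,7]-sigmatropic hydrogen shift.

B: Where do the structures come from?

A: The saddle point and the minima on both sides were optimised at B3LYP-D3(BJ)/def2-SVP. Every other level here is a single point on those geometries.

B: Then three things are open. How high is the barrier at each level? What separates product from reactant? How far does each level stand from the level of the geometries?

A: Start with the barrier. What follows is electronic energy at B3LYP-D3(BJ)/def2-SVP in the gas phase wherever nothing else is named, with each barrier counted from the reactant at its lowest located minimum. The passage of H10 from C10 to C9 costs a barrier of 21.1 kcal/mol in electronic energy above the reactant at its lowest located minimum at B3LYP-D3(BJ)/def2-SVP in the gas phase.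

B: And the first of the other levels?

A: There the calculation has a barrier of 27.1 kcal/mol in electronic energy above the reactant at its lowest located minimum at M06-2X/def2-TZVP//B3LYP-D3(BJ)/def2-SVP in the gas phase.

B: The next one?

A: Next stands a barrier of 28.4 kcal/mol in electronic energy above the reactant at its lowest located minimum at ωB97M-V/def2-TZVP//B3LYP-D3(BJ)/def2-SVP in the gas phase.

B: And the last?

A: The last entry is a barrier of 26.5 kcal/mol in electronic energy above the reactant at its lowest located minimum at ωB97X-D/def2-TZVP//B3LYP-D3(BJ)/def2-SVP in the gas phase.

B: Now the two ends of the step. What lies between reactant and product?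

A: The step carries a -0.3 kcal/mol reaction energy in electronic energy between the separate, relaxed molecules of the two sides at B3LYP-D3(BJ)/def2-SVP in the gas phase. Then comes a 0.2 kcal/mol reaction energy in electronic energy between the separate, relaxed molecules of the two sides at M06-2X/def2-TZVP//B3LYP-D3(BJ)/def2-SVP in the gas phase. After it stands a 0.3 kcal/mol reaction energy in electronic energy between the separate, relaxed molecules of the two sides at ωB97M-V/def2-TZVP//B3LYP-D3(BJ)/def2-SVP in the gas phase. The last entry is a 0.2 kcal/mol reaction energy in electronic energy between the separate, relaxed molecules of the two sides at ωB97X-D/def2-TZVP//B3LYP-D3(BJ)/def2-SVP in the gas phase.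

B: Back to the barrier, in the same order of levels. How far does each one stand from the level of the geometries?

A: In electronic energy in the gas phase, the change from B3LYP-D3(BJ)/def2-SVP to M06-2X/def2-TZVP//B3LYP-D3(BJ)/def2-SVP raises the barrier, counted from the reactant at its lowest located minimum, by 5.9 kcal/mol. Next, in electronic energy in the gas phase, the change from B3LYP-D3(BJ)/def2-SVP to ωB97M-V/def2-TZVP//B3LYP-D3(BJ)/def2-SVP raises the barrier, counted from the reactant at its lowest located minimum, by 7.3 kcal/mol. Last, in electronic energy in the gas phase, the change from B3LYP-D3(BJ)/def2-SVP to ωB97X-D/def2-TZVP//B3LYP-D3(BJ)/def2-SVP raises the barrier, counted from the reactant at its lowest located minimum, by 5.4 kcal/mol.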